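Seeing an allyl chain that carries a cyanate group at one end and an aryl ring at the other, the forecaster thought at once of a sigmatropic shift. The starting material is `N#Cc1ccc(/[CH:5]=[CH:4]/[CH2:8][O:1][C:6]#[N:9])cc1` and the product is `N#Cc1ccc([C@@H:5]([N:9]=[C:6]=[O:1])[CH:4]=[CH2:8])cc1`. As drawn, O1-C8 breaks and N9-C5 forms. The double bond drawn between C4 and C5 in the starting material stands between C8 and C4 in the product, O1-C6 rises from a single to a double bond, C6-N9 drops from a triple to a double bond, and the cyanate unit ends as an isocyanate attached through nitrogen to the benzylic carbon. The reacting atoms O1, C6, N9, C5, C4 and C8 close a ring of six atoms at the transition state.

The forecaster reasoned that the isocyanate should be much more stable than the cyanate, and that the barrier would accordingly stay moderate. It reasoned that the aryl ring could stabilise charge developing at the benzylic carbon, and it thought that the para cyano group would damp cationic character there. The forecaster expected the net effect of the substituent to be some lowering of the barrier. Since the reaction should run downhill, the forecaster expected an early transition state. The forecaster pictured the breaking bond as stretched beyond its normal length and expected the forming bond to be still long.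

The geometry is the natural place to begin. The breaking bond starts with O1-C8 at 1.47 Å at the reactant end of the path, and the optimised saddle point has O1-C8 at 2.09 Å at the transition state. On this distance, the forecast of 1.92 Å for O1-C8 was 0.17 Å too short. The partner contact across the ring is the one to nitrogen: the same structure shows N9-C5 at 2.48 Å, against N9-C5 at 1.45 Å at the product end of the path. The blind forecast of 2.10 Å for N9-C5 at the transition state was 0.38 Å too short.

Distances alone do not say how far each bond has come, and a bond-order analysis is available; the charges are IAO charges and the bond orders are of Wiberg's kind, in the IAO basis, at B3LYP-D3(BJ)/def2-SVP. The analysis of the saddle point assigns an O1-C8 bond order of 0.30 at the transition state and an N9-C5 bond order of 0.16. Expressed as progress, O1-C8 stands at 64% of its change in bond order, while N9-C5 stands at 16% of its change in bond order. The allyl carbons show a C8-C4 bond order of 1.46 and a C4-C5 bond order of 1.47. Within the migrating unit the calculation finds a C6-O1 bond order of 1.53 and an N9-C6 bond order of 2.37. Averaged over the pair, the two forming and breaking bonds have made 40% of their change in bond order on average. As to where the saddle point lies on the path, the blind forecast that the transition state would be early does not hold: this is a central transition state.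

The energies remain, and a convention is needed for them: unless something else is named, an energy here is an electronic energy at ωB97M-V/def2-TZVP on geometries from B3LYP-D3(BJ)/def2-SVP in the gas phase, and a barrier is counted from the reactant at its lowest located minimum. The overall change is a -24.1 kcal/mol reaction energy in electronic energy between the separate, relaxed molecules of the two sides at ωB97M-V/def2-TZVP//B3LYP-D3(BJ)/def2-SVP in the gas phase. The climb to the six-atom ring is a barrier in electronic energy above the reactant at its lowest located minimum at ωB97M-V/def2-TZVP//B3LYP-D3(BJ)/def2-SVP in the gas phase that comes to 18.5 kcal/mol. For this height, the blind forecast of 24.0 kcal/mol for the barrier in electronic energy above the reactant at its lowest located minimum at ωB97M-V/def2-TZVP//B3LYP-D3(BJ)/def2-SVP in the gas phase was 5.5 kcal/mol too high.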